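`[CH2:5]=[CH2:3].CC(C)(N)[NH:9][CH3:1]`

Which groups sit at the reacting atoms? In the amine, N9 bears H9, the methyl carbon C1 and a carbon that carries two methyl groups and an amino group. C1 bears H1 and two further hydrogens. In ethene, C3 and C5 are the two methylene ends, and hydrogen is all they carry. The reaction as drawn is `[CH2:5]=[CH2:3].CC(C)(N)[NH:9][CH3:1]>>[CH3:3][CH3:5].CC(C)(N)[N:9]=[CH2:1]`.

Sorted by what happens to the bonds, this step stands with steps that start from two molecules, from a public data set, recomputed alike, in which likewise two carbon-hydrogen bonds form, a carbon-hydrogen bond breaks, a hydrogen-nitrogen bond breaks, a carbon-nitrogen single bond becomes a double bond and a carbon-carbon double bond becomes a single bond. Membership goes by the changing bonds and by which of them share an atom, not by what else the molecules bear; the largest member has 10 non-hydrogen atoms.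

Which bonds change, and between which atoms? C1-H1 breaks and C5-H1 forms, so H1 passes from the methyl carbon of the amine to one end of ethene. N9-H9 breaks and C3-H9 forms, so H9 passes from the nitrogen to the other end. The amine therefore gives up nothing but hydrogen, and ethene takes up nothing but hydrogen.

What do the reacting atoms make at the saddle point? There they form a ring of six atoms: C1, N9, H9, C3, C5 and H1.

What is new in the products? C3-C5 drops to a single bond, and C3 and C5 each now bear three hydrogens: ethene has become ethane. C1-N9 rises to a double bond, with two hydrogens left on C1 and none on N9.

On geometries from B3LYP-D3(BJ)/def2-SVP throughout: electronic energies in the gas phase, with barriers from the separated molecules.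

The barrier of this step: 39.3 kcal/mol at B3LYP/def2-SVP; 33.7 kcal/mol at B3LYP-D3(BJ)/def2-SVP; the move, -5.6 kcal/mol. Among the 62 steps of its class computed alike the median move is -5.6 kcal/mol; between -6.9 kcal/mol and -4.6 kcal/mol lie eight of ten: this step lies inside that span. The barrier at B3LYP-D3(BJ)/def2-SVP of a next step computed alike is estimated by its barrier at B3LYP/def2-SVP with the class's median added, give or take 1.3 kcal/mol: eight of ten or more of the counted steps lay inside. For this step the sum of 39.3 kcal/mol and the median is 33.7 kcal/mol; the barrier at B3LYP-D3(BJ)/def2-SVP is 33.7 kcal/mol, 0.0 kcal/mol away, within the allowance; without the median the distance is 5.6 kcal/mol. This step is itself among the 62 steps counted.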